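In `C[N:3]=[N+:6]=[N-:7].CC(C)[C:4]1=[CH:9]CCC1>>CC(C)[C@@:4]12CCC[C@@H:9]1[N:3](C)[N:6]=[N:7]2`, two bonds have to be made: N3-C9 and N7-C4. No bond is drawn as breaking outright. C9-C4 drops to a single bond, and N3-N6 drops to a single bond. The step drawn here, read from left to right, is a 1,3-dipolar cycloaddition of an azide to an alkene.

The azide carries a methyl group on N3, and this nitrogen ends up bonded to C9, the ring carbon that bears one hydrogen. The other terminal nitrogen, N7, goes to C4, the ring carbon that bears the isopropyl group. In the product C4 carries no hydrogen and is bonded to N7, C9, a ring methylene and the isopropyl group. The five-membered carbon ring of the alkene stays intact, and a second five-membered ring, built from N3, N6, N7, C4 and C9, is fused to it along C9-C4. The formal charges of the azide, plus on N6 and minus on N7, are gone from the product as drawn.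

Between the two sides lies a saddle point at which the reacting atoms form a ring of five atoms. That saddle point and the minima on both sides were optimised at B3LYP-D3(BJ)/def2-SVP in the gas phase; each other level here is a single point on those geometries. How high is the saddle point at the geometry's own level? How far from that number does each other level stand, and in which direction? What does the dispersion term contribute? Unless something else is named, an energy here is an electronic energy at B3LYP-D3(BJ)/def2-SVP in the gas phase and a barrier is counted from the separated molecules.

The levels are taken in turn, first those that carry the same functional as the geometry's own level, one basis set after another, then the two with other functionals. For the first of these, going from B3LYP-D3(BJ)/def2-SVP to B3LYP/6-31G(d)//B3LYP-D3(BJ)/def2-SVP, in electronic energy in the gas phase, raises the barrier, counted from the separated molecules, by 8.1 kcal/mol (this shift includes the effect of dropping the dispersion correction). Keeping the basis set of the geometry's own level, at B3LYP-D3(BJ)/def2-SVP, in electronic energy, the D3(BJ) dispersion term lowers the barrier, counted from the separated molecules, by 8.9 kcal/mol. With the dispersion term kept and the basis set changed, going from B3LYP-D3(BJ)/def2-SVP to B3LYP-D3(BJ)/def2-TZVP//B3LYP-D3(BJ)/def2-SVP, in electronic energy in the gas phase, raises the barrier, counted from the separated molecules, by 4.5 kcal/mol. Turning to another functional, going from B3LYP-D3(BJ)/def2-SVP to M06-2X/6-311+G(d,p)//B3LYP-D3(BJ)/def2-SVP, in electronic energy in the gas phase, raises the barrier, counted from the separated molecules, by 5.1 kcal/mol. For the last of the levels, going from B3LYP-D3(BJ)/def2-SVP to ωB97M-V/def2-TZVP//B3LYP-D3(BJ)/def2-SVP, in electronic energy in the gas phase, raises the barrier, counted from the separated molecules, by 6.5 kcal/mol.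

The barriers themselves come next, with the geometry's own level at the head of the list. In the calculation, keeping the structures of the saddle point and of the minima on both sides as B3LYP-D3(BJ)/def2-SVP gave them, the barrier in electronic energy above the separated molecules in the gas phase is 13.3 kcal/mol at B3LYP-D3(BJ)/def2-SVP, 21.4 kcal/mol at B3LYP/6-31G(d), 22.2 kcal/mol at B3LYP/def2-SVP, 17.8 kcal/mol at B3LYP-D3(BJ)/def2-TZVP, 18.4 kcal/mol at M06-2X/6-311+G(d,p) and 19.8 kcal/mol at ωB97M-V/def2-TZVP.

Now the reaction energies, in the same order of levels. The step comes out with a -33.0 kcal/mol reaction energy between the separate, relaxed molecules of the two sides, in electronic energy at B3LYP-D3(BJ)/def2-SVP in the gas phase. Next stands a -24.5 kcal/mol reaction energy between the separate, relaxed molecules of the two sides, in electronic energy at B3LYP/6-31G(d)//B3LYP-D3(BJ)/def2-SVP in the gas phase. After it comes a -24.0 kcal/mol reaction energy between the separate, relaxed molecules of the two sides, in electronic energy at B3LYP/def2-SVP//B3LYP-D3(BJ)/def2-SVP in the gas phase. The remaining level with the dispersion term gives a -25.2 kcal/mol reaction energy between the separate, relaxed molecules of the two sides, in electronic energy at B3LYP-D3(BJ)/def2-TZVP//B3LYP-D3(BJ)/def2-SVP in the gas phase. For the two other functionals the calculation has a -36.6 kcal/mol reaction energy between the separate, relaxed molecules of the two sides, in electronic energy at M06-2X/6-311+G(d,p)//B3LYP-D3(BJ)/def2-SVP in the gas phase. The list closes with a -35.5 kcal/mol reaction energy between the separate, relaxed molecules of the two sides, in electronic energy at ωB97M-V/def2-TZVP//B3LYP-D3(BJ)/def2-SVP in the gas phase.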